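Which bonds change in `CC(=O)[CH:7]=[N+:6]=[N-:8].CC(=O)N[C:3](C)=[CH2:1]>>CC(=O)N[C@@:3]1(C)[C@@H:7](C(C)=O)[N:6]=[N:8][CH2:1]1`, and how high is the barrier of this step?

Start with the bonds. Two new bonds are needed: C7-C3 forms and N8-C1 forms. C7-N6 drops to a single bond, and C3-C1 drops to a single bond. No bond breaks outright in this step. N6-N8 is drawn double on both sides of the arrow, so the drawing alone gives it no change.

Now look at where those atoms sit. On the left, C7 carries one hydrogen and the acetyl group, and it is the carbon end of the diazo group. C7 is double-bonded to N6, N6 bears the formal plus charge, and N8 at the far end bears the formal minus charge. That gives a chain of three atoms: C7, N6, N8. The other reactant has a double bond between C3 and C1. C1 is a methylene end with two hydrogens, and C3 bears a methyl group and the nitrogen of the amide group.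

Next, follow the new bonds round. C7 joins C3 and N8 joins C1, and C3 and C1 are already bonded to each other, so the chain of three atoms and the pair of two atoms close into a ring. In the product that ring has five atoms, in the order C3, C7, N6, N8, C1, and the drawing carries no formal charges. C3 now bears the methyl group, the amide nitrogen, C7 and C1. C7 bears its hydrogen, the acetyl group, N6 and C3. Both are stereocentres as drawn. Neither the acetyl group nor the amide group has a bond that changes.

At the saddle point the reacting atoms form a ring of five atoms, and the carbonyl of the acetyl group on C7 is turned s-trans to the C7-N6 bond. How high that saddle point lies is the next question.

No structure was relaxed in a solvent: each number there rests on single points at the gas-phase geometries and is set against the gas phase; energies are electronic, at B3LYP-D3(BJ)/def2-SVP, the barrier counted from the complex of the two partners; 0.5 kcal/mol or less counts as about the same. The calculation gives a barrier of 25.8 kcal/mol in the gas phase. In acetonitrile the conductor-like model raises the barrier by 1.0 kcal/mol and SMD raises it by 0.4 kcal/mol: the second counts as about the same as in the gas phase. In toluene the conductor-like model raises the barrier by 0.5 kcal/mol and SMD leaves it unchanged to the tenth of a kcal/mol: both count as about the same as in the gas phase. In the conductor-like model the barrier comes out about the same in acetonitrile and in toluene: 0.5 kcal/mol apart. By charge is meant the IAO charge. The labelled atoms are C1 and C3 of the carbon-carbon double bond and C7, N6 and N8 of the diazo group, and at them C7-C3 and N8-C1 form, C7-N6 and C3-C1 drop to single bonds, and N6-N8 is drawn double on both sides. The labelled atoms bear 0.32 e less charge, whatever its sign, at the transition state than at the reactant end of the path. In every 100 steps computed alike whose labelled atoms bear over 0.10 e less charge, signs aside, at the transition state, acetonitrile in the conductor-like model lowers the barrier in 31, raises it in 33 and leaves it about the same in 36: this step belongs to the 33 with the higher barrier; in SMD acetonitrile leaves this step's barrier about the same.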